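`CO[C:9]([O:3][C@@H:5](c1ccccc1Cl)[CH:4]=[CH2:8])=[CH2:1]`

Take two bonds, C1-C8 and O3-C5, and find their atoms in this reaction: `CO[C:9]([O:3][C@@H:5](c1ccccc1Cl)[CH:4]=[CH2:8])=[CH2:1]>>CO[C:9](=[O:3])[CH2:1][CH2:8]/[CH:4]=[CH:5]\c1ccccc1Cl`. C1-C8 is the new bond, and O3-C5 breaks.

What do you see on the left? C9 carries a methoxy group and O3, and it is double-bonded to C1. O3 is joined to C5, which bears the chlorophenyl ring and C4, and C4 is double-bonded to C8. Walk along the chain C1, C9, O3, C5, C4, C8, and you see that its two ends are the atoms that have to meet. What happens to the bonds in between? On the right, C9-O3 rises to a double bond and C5-C4 rises to a double bond, while C1-C9 drops to a single bond and C4-C8 drops to a single bond. The step drawn here, read from left to right, is a Claisen-type [3,3]-sigmatropic rearrangement of an allyl vinyl or allyl aryl ether, sulfide or amine.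

The saddle point and the minima on both sides were optimised at B3LYP-D3(BJ)/def2-SVP, and at the saddle point the reacting atoms form a ring of six atoms, a chair. Every other level you meet today is a single point on those geometries. So two questions are open. What barrier does each level give for this one saddle point? And how far does each value lie from that of the geometry's own level?

The setting, unless another is named: electronic energy, B3LYP-D3(BJ)/def2-SVP, the gas phase, with a barrier measured from the reactant at its lowest located minimum. What does the geometry's own level give? The step costs a 20.4 kcal/mol barrier at B3LYP-D3(BJ)/def2-SVP in the gas phase, in electronic energy, above the reactant at its lowest located minimum. Now change the basis set, and you read a 19.6 kcal/mol barrier at B3LYP-D3(BJ)/def2-TZVP//B3LYP-D3(BJ)/def2-SVP in the gas phase, in electronic energy, above the reactant at its lowest located minimum. Take a second functional, and the calculation has a 23.6 kcal/mol barrier at PBE0-D3(BJ)/def2-SVP//B3LYP-D3(BJ)/def2-SVP in the gas phase, in electronic energy, above the reactant at its lowest located minimum. With a third functional you find a 27.4 kcal/mol barrier at ωB97X-D/def2-SVP//B3LYP-D3(BJ)/def2-SVP in the gas phase, in electronic energy, above the reactant at its lowest located minimum. Keep that third functional, change the basis set, and you get a 25.6 kcal/mol barrier at ωB97X-D/6-311+G(d,p)//B3LYP-D3(BJ)/def2-SVP in the gas phase, in electronic energy, above the reactant at its lowest located minimum.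

And the product end of the path? Start again from the geometry's own level, which has a -38.3 kcal/mol reaction energy at B3LYP-D3(BJ)/def2-SVP in the gas phase, in electronic energy, between the reactant and the product, each at its lowest located minimum. Next in the same order comes a -38.0 kcal/mol reaction energy at B3LYP-D3(BJ)/def2-TZVP//B3LYP-D3(BJ)/def2-SVP in the gas phase, in electronic energy, between the reactant and the product, each at its lowest located minimum. Then you have a -39.5 kcal/mol reaction energy at PBE0-D3(BJ)/def2-SVP//B3LYP-D3(BJ)/def2-SVP in the gas phase, in electronic energy, between the reactant and the product, each at its lowest located minimum. The last two entries are a -39.8 kcal/mol reaction energy at ωB97X-D/def2-SVP//B3LYP-D3(BJ)/def2-SVP in the gas phase, in electronic energy, between the reactant and the product, each at its lowest located minimum and a -40.9 kcal/mol reaction energy at ωB97X-D/6-311+G(d,p)//B3LYP-D3(BJ)/def2-SVP in the gas phase, in electronic energy, between the reactant and the product, each at its lowest located minimum.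

Now back to the barrier: how large is each shift? Keep the same order of levels. For the change of basis set, going from B3LYP-D3(BJ)/def2-SVP to B3LYP-D3(BJ)/def2-TZVP//B3LYP-D3(BJ)/def2-SVP, in electronic energy in the gas phase, moves the barrier, counted from the reactant at its lowest located minimum, by 0.8 kcal/mol: the two values count as about the same. For the second functional, going from B3LYP-D3(BJ)/def2-SVP to PBE0-D3(BJ)/def2-SVP//B3LYP-D3(BJ)/def2-SVP, in electronic energy in the gas phase, raises the barrier, counted from the reactant at its lowest located minimum, by 3.2 kcal/mol. For the third functional, going from B3LYP-D3(BJ)/def2-SVP to ωB97X-D/def2-SVP//B3LYP-D3(BJ)/def2-SVP, in electronic energy in the gas phase, raises the barrier, counted from the reactant at its lowest located minimum, by 7.0 kcal/mol. And with its other basis set, going from B3LYP-D3(BJ)/def2-SVP to ωB97X-D/6-311+G(d,p)//B3LYP-D3(BJ)/def2-SVP, in electronic energy in the gas phase, raises the barrier, counted from the reactant at its lowest located minimum, by 5.2 kcal/mol.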